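In `C[NH:9][NH:2][CH2:3][CH2:8]O>>C/[N:9]=[NH+:2]\[CH2-:3].O[CH3:8]`, which of the bonds C8-H9, C8-C3 and N9-H9 have to be made, and which have to be broken? A carbon-hydrogen bond forms, a carbon-carbon bond breaks, a hydrogen-nitrogen bond breaks and a nitrogen-nitrogen single bond becomes a double bond: this step and the other members of its class, steps that start from one molecule, taken from a public data set and computed anew, share this pattern of bonds. Membership goes by the changing bonds and by which of them share an atom, not by what else the molecule bears; the largest member has 10 non-hydrogen atoms.

What is the starting molecule? `C[NH:9][NH:2][CH2:3][CH2:8]O` is a single open chain with a hydrazine core, N9 joined to N2. N9 bears a methyl group and H9. N2 bears one hydrogen and the two-carbon chain of C3 and C8. C3 and C8 are methylene carbons, and C8 carries the hydroxyl group at the end of the chain. The molecule has no ring, and no atom in it bears a formal charge.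

Which bonds change between these named atoms? C8-H9 forms, while C8-C3 and N9-H9 break. H9 is bonded to N9 in the reactant and to C8 in the product. C8-C3 is the one carbon-carbon bond of the reactant, and its loss parts the chain into two molecules. N2-N9 rises to a double bond.

Where do the reacting atoms stand at the saddle point? C3, N2, N9, H9 and C8 form a ring of five atoms there.

What is new in the products? `[CH3:8]O` is methanol, with H9 new on C8. `C/[N:9]=[NH+:2]\[CH2-:3]` has the new nitrogen-nitrogen double bond: N9 bears the methyl group and no hydrogen, N2 bears a hydrogen and a formal positive charge, and C3 is a methylene end with a formal negative charge.

The two barriers are taken from the minimum at the reactant end of the path; one level serves throughout, B3LYP-D3(BJ)/def2-SVP, for geometries and harmonic frequencies too; free energies are for an ideal gas at 1 atm, 298.15 K; in this class one molecule passes through the saddle point. A free energy of activation holds more than the electronic barrier: the changes in zero-point energy and thermal enthalpy, and the entropy change times minus the temperature. For this step the calculation gives 72.4 kcal/mol in electronic energy and 67.7 kcal/mol in free energy: its correction is -4.7 kcal/mol. The class is counted over 51 steps: their median correction is -5.5 kcal/mol, and four in five of them fall between -6.5 kcal/mol and -4.6 kcal/mol; the step told here lies inside that range. On a further step of the class take 5.5 kcal/mol off the electronic barrier and keep a margin of 1.0 kcal/mol: that held in at least four of five counted steps. For this step the median correction gives 66.9 kcal/mol, the computed barrier 67.7 kcal/mol: a gap of 0.8 kcal/mol, inside the margin.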